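On the alkene `C[C:6](C)=[CH:8]C1CC1`, C6 carries two methyl groups, and C8 carries one hydrogen and a cyclopropyl group. On the alkene `COC[CH:8]=[C:6](C)C`, C6 again carries two methyl groups, and C8 carries one hydrogen and a methoxymethyl group. Both alkenes meet the same diazo compound, `C[C:2](C)=[N+:5]=[N-:3]`, whose carbon C2 also bears two methyl groups. The cyclopropyl member runs as `C[C:2](C)=[N+:5]=[N-:3].C[C:6](C)=[CH:8]C1CC1>>C[C:2]1(C)[N:5]=[N:3][C@@H:8](C2CC2)[C:6]1(C)C`. Two bonds form, C2-C6 and N3-C8, and a ring of five atoms closes. C6-C8 and C2-N5 each drop to a single bond. The group that varies stands directly on C8, a reacting atom. In one member a ring of three carbons is joined straight to C8, and in the other a methylene carrying a methoxy group is joined there.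

The forecaster reasoned that the diazo compound would be the electron-rich partner. It expected the cyclopropyl group to push electron density onto the alkene through its bent bonds, which would work against the diazo compound. The forecaster argued that the oxygen of the methoxymethyl group could not conjugate with the double bond across a saturated carbon. It expected that group to act as a mild inductive acceptor and to make the alkene a somewhat better partner. The forecaster expected the methoxymethyl member to have the lower barrier and named a size for the gap.

Unless the sentence names something else, read every energy as electronic energy at ωB97M-V/def2-TZVP on geometries from B3LYP-D3(BJ)/def2-SVP in the gas phase and every barrier as measured from the separated molecules. Now the order of the two barriers. The blind forecast that the methoxymethyl member would have the lower barrier holds: the barrier in electronic energy above the separated molecules at ωB97M-V/def2-TZVP//B3LYP-D3(BJ)/def2-SVP in the gas phase for the methoxymethyl member, 15.2 kcal/mol, is lower than that for the cyclopropyl member, 17.9 kcal/mol. The blind forecast of 1.5 kcal/mol for the gap by which the methoxymethyl member would lie below the other, both barriers taken in electronic energy above the separated molecules at ωB97M-V/def2-TZVP//B3LYP-D3(BJ)/def2-SVP in the gas phase, came out 1.2 kcal/mol too small, which counts as a hit. Put as a plain difference, the barrier in electronic energy above the separated molecules at ωB97M-V/def2-TZVP//B3LYP-D3(BJ)/def2-SVP in the gas phase of the cyclopropyl member lies 2.7 kcal/mol above that of the methoxymethyl member.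

Next come the transition states, each with a ring of five reacting atoms. Bond orders are Wiberg bond orders in the IAO basis, at B3LYP-D3(BJ)/def2-SVP. The bond to ask about is N3-C8, made at the carbon that bears the varied group, and then its partner C2-C6. C2-C6 and N3-C8 are about equally far along at the transition state of the cyclopropyl member, and at the transition state of the methoxymethyl member, C2-C6 and N3-C8 are about equally far along. The two members are about the same in the C2-C6 distance, the N3-C8 distance, the mean share of their change in bond order that the two forming bonds have made and the synchronicity, all at the transition state. The transition state is early in both members.

The step ends at the ring products, `CC1(C)N=N[C@@H](C2CC2)C1(C)C` for the cyclopropyl member and `COC[C@H]1N=NC(C)(C)C1(C)C` for the methoxymethyl member. For these two, the reaction energy in electronic energy between the separate, relaxed molecules of the two sides at ωB97M-V/def2-TZVP//B3LYP-D3(BJ)/def2-SVP in the gas phase for the cyclopropyl member, -40.3 kcal/mol, is higher than that for the methoxymethyl member, -41.9 kcal/mol. Behind the geometries stands a second set of barriers, and there the barrier in electronic energy above the separated molecules at B3LYP-D3(BJ)/def2-SVP in the gas phase for the methoxymethyl member, 10.7 kcal/mol, is lower than that for the cyclopropyl member, 14.7 kcal/mol.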